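`c1ccc([C:5](c2ccccc2)=[O+:7][O-:2])cc1.[NH3:4]`

The bonds to make are C5-N4 and O2-H4, and the bond to break is N4-H4, in this reaction: `c1ccc([C:5](c2ccccc2)=[O+:7][O-:2])cc1.[NH3:4]>>c1ccc([C:5](c2ccccc2)([O:7][OH:2])[NH2:4])cc1`. As drawn, from left to right, this step is an addition of an N-H bond across a carbonyl oxide.

Two molecules stand on the left. The carbonyl oxide `[O-:2][O+:7]=[C:5](c1ccccc1)c1ccccc1` has a central carbon, C5, that carries two phenyl rings and a double bond to O7. O7 bears a formal positive charge and is bonded to the end oxygen, O2, which bears a formal negative charge. The partner is ammonia, `[NH3:4]`: N4 with three hydrogens, one of them named H4. One molecule stands on the right, `[NH2:4][C:5]([O:7][OH:2])(c1ccccc1)c1ccccc1`. Its C5 has four single bonds: one to each phenyl ring, one to the amino group through N4, and one to O7. O7 is bonded on to O2, and O2 carries the former H4, which makes the chain from C5 a hydroperoxide group.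

C5-N4 joins the ammonia nitrogen to the central carbon. O2-H4 caps the end oxygen. H4 passes from N4 to O2, and N4 is left with two hydrogens. C5-O7 drops to a single bond. The formal charges on O7 and O2 are gone on the product side, where every atom is drawn neutral.

Each reaction energy is taken between the separate, relaxed molecules of the two sides; the geometries come from B3LYP-D3(BJ)/def2-SVP and stay the same at both levels; electronic energies in the gas phase are used throughout. At B3LYP-D3(BJ)/def2-SVP this step's reaction energy is -40.1 kcal/mol; at B3LYP-D3(BJ)/def2-TZVP it is -31.9 kcal/mol; that is a shift of +8.2 kcal/mol. Among the 41 steps counted for this class, shifts run from +7.1 kcal/mol to +9.2 kcal/mol in eight cases of ten, with a median of +8.1 kcal/mol; this step, one of those counted, lies inside that span. With a further step of this class in hand, the class's rule gives that step's reaction energy at B3LYP-D3(BJ)/def2-TZVP as the one at B3LYP-D3(BJ)/def2-SVP plus 8.1 kcal/mol, allowing 1.1 kcal/mol, as far as that span reaches from the median; the margin tells how well the one level can stand in for the other in this class, not how accurate either is. Worked on this step, -40.1 kcal/mol plus 8.1 kcal/mol makes -32.0 kcal/mol, where B3LYP-D3(BJ)/def2-TZVP gives -31.9 kcal/mol, 0.1 kcal/mol away, inside the margin; the rule aside, 8.2 kcal/mol separates the value at B3LYP-D3(BJ)/def2-SVP from the value at B3LYP-D3(BJ)/def2-TZVP. On the same geometries the more reliable ωB97M-V/def2-TZVP gives this step a reaction energy of -43.2 kcal/mol.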